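Student: If both hydrogens leave the same ring carbon as a hydrogen molecule, where along the path does the molecule reach its highest point, and how high is it?

Let us begin with what the drawing shows. The reactant `CC1(C)N=C[O:3][CH2:7]1` is a five-membered ring. C7 is a methylene carbon in that ring, carrying H7a and H7b. On one side C7 is bonded to the ring oxygen O3, on the other to a ring carbon that bears two methyl groups and has no hydrogen of its own. The ring nitrogen sits beyond that carbon and is not bonded to C7. In the step `CC1(C)N=C[O:3][CH2:7]1>>CC1(C)N=C[O+:3]=[C-:7]1.[H][H]` the bond C7-H7b breaks, the bond C7-H7a breaks, and the bond H7b-H7a forms. The three reacting atoms make a ring of three atoms at the transition state. C7 is left with two neighbours, and the product `CC1(C)[C-:7]=[O+:3]C=N1` is drawn with a formal negative charge on C7 and a formal positive charge on O3.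

What would one expect from the structures alone? The forecaster reasoned that lone pairs on O3 would support the carbon left behind. It thought the neighbouring carbon with its methyl groups would offer no help. On that reasoning it expected a barrier somewhat below that of a plain alkane losing hydrogen in the same way. The forecaster pictured the two hydrogens closing in on each other over C7 in one coupled motion, and it expected neither bond change to run ahead of the other. The forecaster held that the product would be high in energy, so the transition state should be late. It expected a single saddle and a path without a second stage.

Now we follow the path, and two conventions are needed. For the energies, barriers are counted from the minimum at the reactant end of the path; unless something else is named they are given in electronic energy, in the gas phase, at B3LYP-D3(BJ)/def2-SVP. For the bonds, by bond order is meant the Wiberg bond order in the IAO basis.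

Look at the top of the path and at how the three atoms stand there: 40% into the stretch of the path in which the bonds change, the electronic energy at B3LYP-D3(BJ)/def2-SVP in the gas phase stands at 90.8 kcal/mol above the minimum at the reactant end of the path; H7b-H7a is 0.93 Å long (bond order 0.42), C7-H7b is 1.29 Å long (0.53), C7-H7a is 1.85 Å long (0.46). As for where the saddle point sits, the transition state lies at 40% of the stretch of the path in which the bonds change. On its position: the blind forecast that the transition state would be late does not hold: judged by how far the bond changes have come, the transition state is central.

How high is the climb? The calculation gives a barrier of 90.8 kcal/mol in electronic energy above the minimum at the reactant end of the path at B3LYP-D3(BJ)/def2-SVP in the gas phase. On the same geometries, the second level gives a barrier of 93.4 kcal/mol in electronic energy above the minimum at the reactant end of the path at ωB97M-V/def2-TZVP//B3LYP-D3(BJ)/def2-SVP in the gas phase. On the height: the blind forecast of 85.0 kcal/mol for the barrier in electronic energy above the minimum at the reactant end of the path at B3LYP-D3(BJ)/def2-SVP in the gas phase came out 5.8 kcal/mol too low.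

Do the bonds change one by one? Here the calculation offers a mark for each bond. For the new bond, H7b-H7a reaches half of its change at 45% of the stretch of the path in which the bonds change. For the two bonds to carbon, C7-H7b reaches half of its change at 44% of that stretch, and C7-H7a reaches half of its change at 39% of that stretch. At the saddle point itself, C7-H7b and H7b-H7a are about equally far along at the transition state. On the sequence: the blind forecast that the two bonds would change together along the path is left without a verdict here. On the number of stages: the forecast that the path would run in one stage holds: along the path the bonds change in one stage.

Finally, go on to the product end and look at the distance of the two hydrogens from C7 and from each other: 96% into the stretch of the path in which the bonds change, the electronic energy at B3LYP-D3(BJ)/def2-SVP in the gas phase stands at 81.6 kcal/mol above the minimum at the reactant end of the path; H7b-H7a is 0.77 Å long (bond order 0.92), C7-H7b is 2.00 Å long (0.08), C7-H7a is 2.61 Å long (0.06).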